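Start at the reactant end of the path, before any bond has started to change. The step as drawn is `C/[N+:7]([CH2-:2])=[CH:9]\[C:3](C)=O.C[C:6]#[C:1]Br>>C[N:7]1[CH2:2][C:1](Br)=[C:6](C)[C@H:9]1[C:3](C)=O`. The step drawn here, read from left to right, is a 1,3-dipolar cycloaddition of an azomethine ylide to an alkyne.

What do you have in front of you? Two molecules. The ylide is `C/[N+:7]([CH2-:2])=[CH:9]\[C:3](C)=O`. Read it from the middle outward. N7 carries the formal plus charge and a methyl group, and two carbons hang on it. C2 is a methylene end with the formal minus charge, joined to N7 by a single bond. C9 is joined to N7 by a double bond and carries one hydrogen and an acetyl group. C3 is the carbonyl carbon of that acetyl group, bonded to C9, to oxygen and to a methyl group.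

And the alkyne? It is `C[C:6]#[C:1]Br`. C1 and C6 share the triple bond. C1 carries bromine and C6 carries a methyl group, so neither alkyne carbon has a hydrogen.

Which atoms meet? The two carbon ends of the ylide go to the two alkyne carbons. C9-C6 forms: the carbon with the acetyl group meets the carbon with the methyl group. C2-C1 forms: the methylene end meets the carbon with the bromine. So two new bonds form, and no bond breaks.

What comes out at the far end of the path? The product is `C[N:7]1[CH2:2][C:1](Br)=[C:6](C)[C@H:9]1[C:3](C)=O`. It holds a five-membered ring with one nitrogen in it. Walk round that ring: N7, C2, C1, C6, C9 and back to N7. C1 and C6 stay bonded to each other, now by a double bond in place of the triple bond, and they keep the bromine and the methyl group. C2 is a ring methylene between N7 and C1. N7 keeps its methyl group and has three single bonds, and the formal charges are gone. C9 is a stereocentre, with its hydrogen and its acetyl group, bonded to N7 and C6. In the transition state between these two ends, the acetyl carbonyl group is s-cis to the reacting N7-C9 double bond.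

Counted from the complex of the two partners, the energies are electronic, at B3LYP-D3(BJ)/def2-SVP in the gas phase; how far a bond has come is measured by the share made of its change in Wiberg bond order from end to end of the path. This step's barrier is 9.3 kcal/mol and its reaction energy -62.1 kcal/mol. At the saddle point C9-C6 measures 2.66 Å (bond order 0.16) and C2-C1 measures 2.31 Å (bond order 0.25). There the two forming bonds have come 21% of their way on the mean; in its class, 123 steps computed alike, the median is 21% and eight of ten lie between 15% and 23%: this step lies inside that span. Halved at the median of their reaction energies, -67.2 kcal/mol, these steps show a median of 19% at the saddle points of the more downhill half and of 22% in the other half: in this class the bonds have come less far at the saddle points of the more downhill steps; this step is of the less downhill half. Three classes, computed alike and ordered by their median reaction energies, each with that median and, behind it, the median of how far the bonds have come at its saddle points: this step's own class, 123 steps: -67.2 kcal/mol, 21%; 37 steps of the kind a transfer of two hydrogens from formic acid to an imine, drawn as one step: -17.3 kcal/mol, 50%; 34 steps of the kind a [2+2] cycloreversion of a beta-lactam to an alkene and an isocyanate: +13.8 kcal/mol, 66%. Eight of ten or more of the steps of this step's class keep within 6 points of its median; allow for as much on a next step of the class; less far the more downhill that next step is.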